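The groups at the reacting atoms can be read straight from the reaction as drawn: `[CH2:5]=[S+:4][O-:2].C[C:6](C)=[CH:7]c1cccnc1>>C[C:6]1(C)[CH2:5][S:4][O:2][C@H:7]1c1cccnc1`. Two molecules stand on the left. In `[CH2:5]=[S+:4][O-:2]`, C5 is a methylene carbon with two hydrogens and a double bond to S4; S4 carries a formal positive charge, and O2, bonded to S4 alone, carries a formal negative charge. The sulfur thus stands in the middle of a chain of three atoms, with a carbon at one end and an oxygen at the other, and the two hydrogens on that carbon are the only substituents of the chain. In `C[C:6](C)=[CH:7]c1cccnc1`, C6 and C7 are joined by a double bond. C6 bears two methyl groups. C7 bears one hydrogen and a pyridine ring, attached at a ring carbon with one ring carbon between it and the ring nitrogen. Three carbon groups and one hydrogen therefore surround the alkene, and its two ends differ.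

As drawn, from left to right, this step is a 1,3-dipolar cycloaddition of a sulfine (a thiocarbonyl oxide) to an alkene.

Two bonds form in this step. C5-C6 forms between the methylene carbon and the carbon with the two methyl groups. O2-C7 forms between the oxygen and the carbon with the pyridine ring. C5-S4 drops to a single bond, and C6-C7 drops to a single bond. The formal charges on S4 and O2 are absent from the product `CC1(C)CSO[C@H]1c1cccnc1`, where both atoms are neutral as drawn and remain bonded to each other.

The product is a single molecule with a five-membered ring, and the ring runs C5, S4, O2, C7, C6. In it, C6 carries its two methyl groups beside C5 and C7, and C7 carries its hydrogen and the pyridine ring beside O2 and C6. The pyridine ring stands outside the new ring and is drawn unchanged. C7 is drawn as a stereocentre with one configuration. What the drawings establish is connectivity: which atoms end up joined, and where the groups end up. Distances and energies lie beyond them. The transition state of this step is endo, and at the saddle point the reacting atoms C5, S4, O2, C7 and C6 form a ring of five atoms.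

Counted from the complex of the two partners, the energies are electronic, at B3LYP-D3(BJ)/def2-SVP in the gas phase; how far a bond has come is measured by the share made of its change in Wiberg bond order from end to end of the path. The barrier comes to 18.4 kcal/mol, the reaction energy to -35.9 kcal/mol. The saddle point in numbers: C5-C6 2.12 Å (bond order 0.44) and O2-C7 2.44 Å (bond order 0.21). On the mean the two forming bonds have come 33% of their way at the saddle point; the 299 steps of its class computed alike show a median of 37%, eight of ten between 33% and 39%: this step lies at the lower edge of that span, within a point of its end. These steps split at their median reaction energy, -30.6 kcal/mol: the more downhill half has its saddle points at a median of 36%, the other half at 38%: in this class the bonds have come less far at the saddle points of the more downhill steps; this step is of the more downhill half. Its class beside two others computed alike, in the order of their median reaction energies; each gives that median and the median of how far the bonds have come at the saddle points: 165 steps of the kind a Curtius rearrangement: -47.7 kcal/mol, 35%; this step's own class, 299 steps: -30.6 kcal/mol, 37%; 382 steps of the kind an azide-tetrazole ring closure: +0.9 kcal/mol, 36%. A next step of this step's class has 4 points to allow for around the class's median: eight of ten or more of its steps keep within that; less far the more downhill that next step is. Oxidised sulfur needs a larger basis than def2-SVP. On the same geometries the more reliable ωB97M-V/def2-TZVP gives this step a barrier of 27.6 kcal/mol and a reaction energy of -30.7 kcal/mol. At ωB97M-V/def2-TZVP the median reaction energy for this step's class would be about -27 kcal/mol in place of -30.6 kcal/mol. At ωB97M-V/def2-TZVP the median reaction energy for the Curtius rearrangement would be about -56 kcal/mol in place of -47.7 kcal/mol. At ωB97M-V/def2-TZVP the median reaction energy for the azide-tetrazole ring closure would be about -5 kcal/mol in place of +0.9 kcal/mol, so over half of the steps counted for it are downhill, not uphill.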